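`C[C@@:3]12CC[C@@H:7]([N:1]=[N:2]1)[N:4]=[N:6]2>>C[C:3]1=[N:2][N:1]=[CH:7]CC1.[N:4]#[N:6]`

`C[C@:3]12C[C@@H]([N+](=O)[O-])[C@H:7]([N:1]=[N:2]1)[N:4]=[N:6]2>>C[C:3]1=[N:2][N:1]=[CH:7][C@H]([N+](=O)[O-])C1.[N:4]#[N:6]`

The pair shown is made of two reactions of a single class: each time, from left to right as drawn, a retro-Diels-Alder loss of dinitrogen from the bridged adduct of an azine and an alkene or allene.

The single change between the two structures: one hydrogen of the hydrogen member, drawn first, is a nitro group in the nitro member, drawn second, on a carbon of the two-carbon bridge. Left-hand side of each reaction: one bridged bicyclic molecule with bridgeheads C3, which carries the methyl group, and C7, which carries a hydrogen. Three bridges join these two atoms: the nitrogen pair N1 and N2, the nitrogen pair N4 and N6, each pair drawn with a double bond, and the two-carbon chain. Right-hand side of each reaction: two molecules. One is dinitrogen, made of N4 and N6. The other is a six-membered ring of four carbons and two nitrogens. Its atoms run C3, N2, N1, C7, then the two chain carbons. For both members, C3-N6 breaks and N4-C7 breaks. C3-N2 rises to a double bond, C7-N1 rises to a double bond, N1-N2 drops to a single bond, and N6-N4 rises to a triple bond. On both sides of the nitro member, the nitro group sits on the chain carbon bonded to C7, next to an atom whose bonds change, with one methylene carbon between it and C3.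

The reaction energies compared are electronic ones, from the single level B3LYP-D3(BJ)/def2-SVP; the structures of reactants and products were optimised once, in the gas phase, and both media use them; a difference of 1.0 kcal/mol or less is too close to call; above that, the lower reaction energy is the more negative or less positive one; right-hand side less left-hand side, taken between the separate, relaxed molecules of the two sides: that is either member's reaction energy.

In the gas phase, -32.3 kcal/mol is computed as the reaction energy of the hydrogen member, -34.3 kcal/mol as that of the nitro member; the two differ by 2.0 kcal/mol, with the nitro member the lower.

The hydrogen member has a reaction energy of -32.4 kcal/mol in a conductor-like polarizable continuum model of toluene, the nitro member one of -34.6 kcal/mol; the nitro member's reaction energy is the lower of the two, by 2.2 kcal/mol.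

On paper, the nitro member's reaction forwards and the hydrogen member's backwards add up to an exchange, whose energy is the nitro member's reaction energy less the hydrogen member's.

As the medium changes, the hydrogen member's reaction energy shifts by -0.1 kcal/mol, the nitro member's by -0.3 kcal/mol; the difference reads -2.0 kcal/mol in the gas phase and -2.2 kcal/mol in the conductor-like model of toluene and so changes by 0.2 kcal/mol.

For 416 counted pairs from 385 reactions of the class, one reaction energy shifts by 1.3 kcal/mol and a pair's difference by 0.2 kcal/mol (median sizes); in eight pairs out of ten the difference changes by 0.4 kcal/mol at most; a lower member can be named in the gas phase in 191 pairs: in the conductor-like model of toluene the same member is lower in 179, the other in none, and the call is too close in 12; this pair was itself counted for the class.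

Given a further pair from this class, estimate the difference in the conductor-like model of toluene by the one in the gas phase; eight times out of ten the two lie within 0.4 kcal/mol; the lower member stays the lower in 179 of 191 pairs that can be ranked; for a single reaction energy the median shift is 1.3 kcal/mol: at least twice a difference's 0.2 kcal/mol; the counts compare one setting with the other and give no verdict on the continuum model.

This pair's own difference changes by 0.2 kcal/mol between the two settings, within the rule's 0.4 kcal/mol; the ranking is the same both times: the nitro member lies lower in the gas phase and in the conductor-like model of toluene.

How often such an estimate holds was counted on some computed cases of the class; for further cases it may hold less often.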